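In `C[Si](C)(C)[C@H:1]1[CH2:8][CH:2]=[N:5]1>>C[Si](C)(C)/[CH:1]=[N:5]\[CH:2]=[CH2:8]`, a trimethylsilyl group sits on C1, which also bears one hydrogen and is bonded to N5 and C8. The reactant is a four-membered ring. Hydrogens alone occupy the remaining positions on C8 and C2, and N5 carries no substituent. The silyl group therefore stands directly on one of the atoms of the bond that must open. On the right of the arrow, a chain runs from the silyl-bearing C1 through N5 and C2 to C8, which has become a methylene end. The step drawn here, read from left to right, is a four-electron ring opening of a 1-azetine. Reading across the arrow, C8-C1 breaks. C8-C2 rises to a double bond, N5-C1 rises to a double bond, and C2-N5 drops to a single bond. Four bonds of the ring are thus involved, and several questions stay open. How long is C8-C1 at the transition state? How far has its bond order travelled, and where do the other three bonds stand at that point? Does electron density shift between the two carbons of the breaking bond?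

The calculation places a C8-C1 distance of 1.57 Å at the reactant end of the path and a C8-C1 distance of 2.14 Å at the transition state. To follow the bond orders and charges, note that charges are IAO charges and bond orders are Wiberg bond orders in the IAO basis, at B3LYP-D3(BJ)/def2-SVP. C8-C1 has covered 44% of the way to its product bond order at the transition state. Two of the ring bonds carry a C8-C1 bond order of 0.58 and a C2-N5 bond order of 1.60. The remaining two carry a C8-C2 bond order of 1.32 and an N5-C1 bond order of 1.35. The methylene carbon of the breaking bond has -0.28 e on C8 at the reactant end of the path and -0.35 e on C8 at the transition state. Its partner, the carbon with the silyl group, has -0.27 e on C1 at the reactant end of the path and -0.22 e on C1 at the transition state.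

Where does this structure lie between the two ends of the step, and how many stages does the path have? The saddle point is central, and the path has a single stage. How high is the climb, and where does the open chain end up relative to the ring? The level is ωB97M-V/def2-TZVP//B3LYP-D3(BJ)/def2-SVP in the gas phase and the energies are given in electronic energy, unless something else is named; a barrier is counted from the minimum at the reactant end of the path. The ring opening has a barrier in electronic energy above the minimum at the reactant end of the path at ωB97M-V/def2-TZVP//B3LYP-D3(BJ)/def2-SVP in the gas phase that comes to 33.4 kcal/mol. The step closes with a reaction energy in electronic energy between the minima at the two ends of the path at ωB97M-V/def2-TZVP//B3LYP-D3(BJ)/def2-SVP in the gas phase that comes to 0.0 kcal/mol.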